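`FC(F)c1ccc[n:6][c:5]1[N:7]=[N+:2]=[N-:9]`

What changes in this molecule, atom by atom, and what becomes of its barrier? Start with the groups around the reacting atoms. The azide chain sits on C5, the ring nitrogen N6 stands beside C5, and the ring carbon on the other side of C5 bears a difluoromethyl group, whose carbon holds two fluorines and one hydrogen: `FC(F)c1ccc[n:6][c:5]1[N:7]=[N+:2]=[N-:9]>>FC(F)c1ccc[n:6]2[n:9][n:2][n:7][c:5]12`. As drawn, from left to right, this step is an azide-tetrazole ring closure. The reactant is a pyridine with those two substituents on neighbouring carbons. Its chain runs from N7, bonded to C5, through N2, with a formal positive charge, to N9, with a formal negative charge. N6 has two ring neighbours and carries no substituent. The one new bond is N6-N9, which ties the end of the chain to the ring nitrogen, so a five-membered ring closes from C5, N7, N2, N9 and N6. That ring holds four nitrogens and one carbon, and it shares C5 and N6 with the six-membered ring. C5-N7, drawn single in the reactant, gains double-bond character. The product as drawn is a fused bicycle with no formal charges, and its N6 has three ring neighbours. One level serves throughout, B3LYP-D3(BJ)/def2-SVP, and the energies are electronic; each barrier stands above the reactant at its lowest located minimum; every structure stays as optimised in the gas phase; a solvent model changes the energy alone. This step's barrier is 20.3 kcal/mol in the gas phase and 19.2 kcal/mol in a conductor-like polarizable continuum model of acetonitrile: the change of medium shifts the barrier by -1.1 kcal/mol. Across the 414 steps counted in this class, the shift of the barrier has -1.2 kcal/mol as its median and -1.8 kcal/mol to -0.5 kcal/mol as the span of eight in ten; this step is one of the counted; it lies within that span. With a further step of the class in view, the barrier in the gas phase less 1.2 kcal/mol serves as the estimate of the one in the conductor-like model of acetonitrile, the margin being 0.7 kcal/mol, the farthest that the span runs from its median; the margin takes up the spread of the shift: how near a continuum model comes to a real solvent is another matter; with 0.7 kcal/mol of margin on 1.2 kcal/mol, eight cases of ten share the sign of the shift, while its size runs from -1.8 kcal/mol to -0.5 kcal/mol. This step's barrier by the rule is 20.3 kcal/mol less 1.2 kcal/mol, which is 19.1 kcal/mol; computed in the conductor-like model of acetonitrile, the barrier is 19.2 kcal/mol, a distance of 0.1 kcal/mol, inside the margin; without the 1.2 kcal/mol of the rule the gap is 1.1 kcal/mol.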